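Which bonds change in the step drawn below, and what does its saddle point say for a further step of its class? The reactant `CC[C:7](CCC#N)([CH2:4]C)[S@:1](C)=[O:8]` carries its sulfoxide group on C7, a carbon that holds no hydrogen. Besides S1, C7 bears an ethyl group, a cyanoethyl chain that ends in the cyano group, and C4. C4 is the methylene carbon of a second ethyl group: it carries a methyl group and two hydrogens, one of them named H4. S1 bears a methyl group and O8, drawn with a double bond, and S1 is a stereocentre as drawn. The whole step reads `CC[C:7](CCC#N)([CH2:4]C)[S@:1](C)=[O:8]>>CC/[C:7](CCC#N)=[CH:4]\C.C[S:1][OH:8]`. As drawn, from left to right, this step is a sulfoxide syn elimination. One molecule gives two. The H4-O8 bond forms, while the H4-C4 bond and the C7-S1 bond break. C4-C7 rises to a double bond. In the alkene `CC/[C:7](CCC#N)=[CH:4]\C`, C7 now bears the ethyl group and the cyanoethyl chain, and C4 bears the methyl group and one hydrogen; as drawn, that methyl group and that ethyl group stand cis. In the second product, `C[S:1][OH:8]`, O8 now bears the former H4 and is drawn with a single bond to S1. The class here is one where one molecule passes through the saddle point; the barriers stand above the reactant at its lowest located minimum, and B3LYP-D3(BJ)/def2-SVP supplied energies, geometries and harmonic frequencies, for an ideal gas at 298.15 K and 1 atm. The Gibbs free energy of activation is the electronic barrier plus the changes in zero-point energy and thermal enthalpy, plus the entropy term, which is minus the temperature times the change in entropy. On this step a correction of -4.1 kcal/mol links the electronic barrier, 21.8 kcal/mol, to the barrier in free energy, 17.7 kcal/mol. One molecule keeps its translation and nearly all its rotation: the entropy term alone comes to -0.1 kcal/mol. The class is counted over 127 steps: their median correction is -4.1 kcal/mol, and four in five of them fall between -5.0 kcal/mol and -3.4 kcal/mol; the step told here lies inside that range. A margin of 0.9 kcal/mol around the electronic barrier less 4.1 kcal/mol took in at least four in five of these steps: keep it for a further step. Checked on this step itself: 17.7 kcal/mol from the rule, 17.7 kcal/mol from the calculation, a distance of 0.0 kcal/mol, inside the margin. On the same geometries the more reliable ωB97M-V/def2-TZVP gives this step an electronic barrier of 34.5 kcal/mol.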